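Take the drawing in front of you: `CCOC(=O)c1ccc(-[c:5]2[n:8][n:2][n:3](C)[n:6]2)o1>>CCOC(=O)c1ccc([C:5]#[N+:6][N-:3]C)o1.[N:8]#[N:2]`. Start on the left, with the five-membered ring. Walk around it and you meet C5, N8, N2, N3, N6 and then C5 again, so the ring holds one carbon and four nitrogens. What sits on those atoms? C5 carries a furan ring, and that furan bears an ethyl ester group on its other carbon next to the ring oxygen. N3 carries a methyl group. N8 and N2 have only their ring bonds, and N6 has only its ring bonds too.

As drawn, from left to right, this step is a loss of dinitrogen from a 2,5-disubstituted tetrazole to a nitrile imine.

Which bonds have to go? Two bonds break as drawn, C5-N8 and N3-N2. That frees N8 and N2 as `N#N`. On the right the ring is gone, and you are left with `CCOC(=O)c1ccc([C:5]#[N+:6][N-:3]C)o1`, an open chain of C5, N6 and N3. There C5-N6 is drawn as a triple bond, N6 has the positive formal charge and N3 the negative one. The furan, the ester group and the methyl group appear on both sides as drawn. Two things stay open for you: how high the barrier is, and where the transition state lies on the path.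

Two notes on the numbers: the level is B3LYP-D3(BJ)/def2-SVP in the gas phase and the energies are given in electronic energy, unless something else is named; a barrier is counted from the minimum at the reactant end of the path. Likewise, the bond orders are of Wiberg's kind, in the IAO basis and the charges are IAO charges.

Now follow the ring along the path, and keep your eye on C5-N8 and N3-N2. 27% into the stretch of the path in which the bonds change, the electronic energy at B3LYP-D3(BJ)/def2-SVP in the gas phase stands at 30.4 kcal/mol above the minimum at the reactant end of the path; C5-N8 is 1.42 Å long (bond order 1.10), N3-N2 is 1.84 Å long (0.72).

Where does the transition state lie? The transition state lies at 56% of the stretch of the path in which the bonds change.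

How high is the climb to it? The calculation gives a barrier in electronic energy above the minimum at the reactant end of the path at B3LYP-D3(BJ)/def2-SVP in the gas phase that comes to 43.8 kcal/mol. Beside it stands a barrier in electronic energy above the minimum at the reactant end of the path at ωB97M-V/def2-TZVP//B3LYP-D3(BJ)/def2-SVP in the gas phase that comes to 52.1 kcal/mol.

And how far have the bond changes come at that saddle point? Judged by how far the bond changes have come at the transition state, 68% on average (under 40% early, over 60% late), the transition state is late; the per cent of the stretch says where it lies on the way, which is another measure. Along the path the bonds change in one stage.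

Now turn to N8 and N2, the two atoms of the leaving dinitrogen, and to what still ties them to C5 and N3. 99% into the stretch of the path in which the bonds change, the electronic energy at B3LYP-D3(BJ)/def2-SVP in the gas phase stands at 30.7 kcal/mol above the minimum at the reactant end of the path; C5-N8 is 2.40 Å long (bond order 0.08), N3-N2 is 2.55 Å long (0.07).

Mark this: the point at 99% of that stretch is not the path's end: its energy stands 8.6 kcal/mol above the minimum at the product end of the path. The calculation finds a reaction energy of 22.1 kcal/mol in electronic energy between the minima at the two ends of the path at B3LYP-D3(BJ)/def2-SVP in the gas phase.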